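In the step as drawn, `c1(C(=O)N(c2c(ccc[c:5]2)[N+](=O)[O-])C[CH:7]=[CH2:6])nc2c(cccc2cc1)O>>O=[N+](c1ccc[c:5]2[CH2:6][CH:7]CN(C(c3nc4c(cc3)cccc4O)=O)c21)[O-]`, the radical carbon C5 sits on an aryl ring, next to the ring carbon that bears the amide nitrogen. The other neighbour of that nitrogen-bearing carbon carries the nitro group. The same nitrogen carries the allyl group, in which the terminal methylene C6 is double-bonded to C7, and the carbonyl group of the hydroxyquinoline unit. The new bond C6-C5 forms, and C6-C7 falls to a single bond.

The step is an attack of an aryl radical on an allyl group that closes a six-membered ring.

What would one expect from the structures alone? The forecaster reasoned that an aryl radical would be very reactive. The forecaster argued that trading an alkene pi bond for a carbon-carbon sigma bond should be strongly exothermic, so the transition state should be early and the barrier small. The forecaster thought that the short tether would add cost. The amide nitrogen and the quinoline carbonyl group should also restrict the motion of the allyl group and add further cost. An early transition state should keep the forming C6-C5 bond long, and the ring constraint should pull it slightly shorter than in an unconstrained addition.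

How long are the two bonds at the transition state? The computed structure shows C6-C5 measuring 2.35 Å at the transition state and a C6-C7 distance of 1.34 Å in the transition structure. The guess of 2.30 Å for C6-C5 is 0.05 Å shorter than the calculated value. For the two alkene carbons, the computation finds C6-C7 at 1.32 Å at the reactant end and a C6-C7 distance of 1.49 Å at the path's end. The new bond comes to a C6-C5 distance of 1.51 Å at the end of the path.

How high is the climb? Behind energies and coordinates stands OrbMol v2, a neural network potential. The scale is gas-phase electronic energy, from the reactant-side minimum. This step has a 3.8 kcal/mol barrier. The blind forecast of 8.0 kcal/mol for the barrier lies 4.2 kcal/mol over the calculated value. The path started from one initial conformer.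

Where does the step finish in energy? The balance of the step is a -40.5 kcal/mol reaction energy, from the first minimum to the last. The potential approximates ωB97M-V in def2-TZVPD.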